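Question: how does `CC(=O)[C@@H](C)C#N` fall apart into `C=CC#N` and `CC=O`, where on the path does the transition state lie, and how high is the barrier?

Start with the drawn structure, `C[C:3](=O)[C@H:2](C#N)[CH3:6]`. C2 is the stereogenic carbon. It carries the cyano group, one hydrogen, the methyl carbon C6 and the carbonyl carbon C3. C3 bears the carbonyl oxygen and a methyl group of its own. H6 is one of the hydrogens on C6. In the products C2 and C6 are the two carbons of an alkene that keeps the cyano group, and C3 is an aldehyde carbon that now holds the former H6. The bookkeeping is short. C3-H6 forms. C6-H6 breaks. C2-C3 breaks. C6-C2 rises to a double bond. The reacting atoms C3, C2, C6 and H6 close a ring of four atoms at the transition state.

What would one expect from these structures alone? The forecaster reasoned that a four-membered arrangement gives the migrating hydrogen a poor route between two carbons, so the climb should be costly in the gas phase. It thought that the cyano group on C2 and the carbonyl oxygen on C3 would help somewhat, and that the methyl group on C3 would be a spectator. The forecaster pictured a single transition state, with no intermediate expected on the way. It reasoned that C2-C3 should stretch before the hydrogen completes its migration, since C3 would have to begin to part from C2 before it could take H6 up. The forecaster judged that the geometry at the top should be about midway between the two ends.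

Now the path itself, from the reactant end. Two conventions come in here: what follows is electronic energy at B3LYP-D3(BJ)/def2-SVP in the gas phase wherever nothing else is named, with each barrier counted from the minimum at the reactant end of the path, and by bond order is meant the Wiberg bond order in the IAO basis, by charge the IAO charge.

The thing to look at near the start of the stretch is the distance of H6 from C3 and the state of the bond between the two substituted carbons: at 1% of the stretch of the path in which the bonds change the electronic energy at B3LYP-D3(BJ)/def2-SVP in the gas phase is 17.9 kcal/mol above the minimum at the reactant end of the path, with C3-H6 at 2.05 Å (bond order 0.02), C6-H6 at 1.10 Å (0.94), C2-C3 at 1.70 Å (0.82).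

The next thing to look at is where H6 stands near the product end, and what remains between C2 and C3: at 95% of that stretch the energy is 49.4 kcal/mol, with C3-H6 at 1.13 Å (bond order 0.84), C6-H6 at 1.94 Å (0.03), C2-C3 at 2.41 Å (0.08).

Between these two points lies the top of the path. In the calculation the transition state comes at 59% of the stretch of the path in which the bonds change. On its position, the blind forecast that the transition state would be central holds: judged by how far the bond changes have come, the transition state is central.

Do the bonds change one after the other? For the carbon-carbon bond, C2-C3 is half changed at 51% of the stretch of the path in which the bonds change. For the two bonds to the hydrogen, C6-H6 is half changed at 58% of that stretch, and C3-H6 is half changed at 61% of that stretch. As to the sequence, the blind forecast that C2-C3 would change before C3-H6 along the path has the numbers leaning in its favour: they put C2-C3 ahead, though not by enough on every measure for a firm call.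

How many stages has the path? The forecast that the path would run in one stage holds: the path runs in one stage.

How high is the top? The path's own level yields a 76.7 kcal/mol barrier in electronic energy above the minimum at the reactant end of the path at B3LYP-D3(BJ)/def2-SVP in the gas phase. A second energy on the same geometry comes out as an 82.1 kcal/mol barrier in electronic energy above the minimum at the reactant end of the path at ωB97M-V/def2-TZVP//B3LYP-D3(BJ)/def2-SVP in the gas phase. Regarding the height, the blind forecast of 70.0 kcal/mol for the barrier in electronic energy above the minimum at the reactant end of the path at B3LYP-D3(BJ)/def2-SVP in the gas phase was 6.7 kcal/mol too low.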